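In the labelled reaction `C[C:6](=O)[O:2]/[C:5](C)=[C:7](/F)[C:8](C(F)(F)F)=[O:1]>>C[C:6](=O)[O:1]/[C:8](C(F)(F)F)=[C:7](/F)[C:5](C)=[O:2]`, an acetyl group with its carbonyl carbon C6 sits on O2 of the reactant. O2 is bonded to C5, which also bears a methyl group and is doubly bonded to C7. C7 bears the fluorine atom and is singly bonded to C8, and C8 bears a trifluoromethyl group and is doubly bonded to O1. The five atoms O2, C5, C7, C8 and O1 thus make up a chain with an oxygen at each end: one oxygen carries the acetyl group, and the other is held to C8 by its double bond alone. Setting the two sides of the reaction against each other gives the bond changes. In the product the acetyl group sits on O1, so O1-C6 forms and O2-C6 breaks: one bond forms and one breaks, both at C6. C6 keeps its methyl group and its carbonyl oxygen on both sides. The methyl group, the fluorine atom and the trifluoromethyl group stay on the carbons that bear them in the reactant. Along the chain, C5-O2 rises to a double bond and C8-C7 rises to a double bond, while O1-C8 drops to a single bond and C7-C5 drops to a single bond. The product therefore has a carbonyl group at C5, next to the methyl group, and a carbon-carbon double bond between C8 and C7, with the acetylated oxygen on the carbon that bears the trifluoromethyl group. How high is the saddle point between these two structures? No structure was relaxed in a solvent: each number there rests on single points at the gas-phase geometries and is set against the gas phase; energies are electronic, at B3LYP-D3(BJ)/def2-SVP, the barrier counted from the minimum at the reactant end of the path; 0.5 kcal/mol or less counts as about the same. The calculation finds a barrier of 15.7 kcal/mol in the gas phase for this transfer of the acetyl group. In acetonitrile the conductor-like model raises the barrier by 0.4 kcal/mol and SMD lowers it by 0.1 kcal/mol: both count as about the same as in the gas phase. In toluene the conductor-like model raises the barrier by 0.2 kcal/mol and SMD lowers it by 0.3 kcal/mol: both count as about the same as in the gas phase. Acetonitrile and toluene leave the barrier about where the other does, 0.2 kcal/mol apart, both in the conductor-like model. The charges are IAO charges. The labelled atoms are the two oxygens O1 and O2, the acetyl carbon C6 and the chain carbons C5, C7 and C8; at them O1-C6 forms, O2-C6 breaks, C8-C7 and C5-O2 rise to double bonds, and O1-C8 and C7-C5 drop to single bonds. At the transition state the labelled atoms bear about as much charge, signs aside, as at the reactant end of the path. Of every 100 steps computed alike whose labelled atoms bear about as much charge, signs aside, at the transition state, acetonitrile in the conductor-like model lowers the barrier in 51, leaves it about the same in 33 and raises it in 16: this step is one of the 33 with about the same barrier; in SMD acetonitrile leaves this step's barrier about the same.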